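`[Pd+:4]<-1(<-[P:1](C)(C)c2c([P:3]1(C)C)cccc2)[C@@H:5](C(=O)OC)[CH2:6]c1ccc(Nc2nc(C(=O)NCCCOC(C)C)cs2)cc1C>>[PdH+:4]<-1<-2(<-[CH:6](=[CH:5]2C(OC)=O)c2ccc(Nc3nc(cs3)C(NCCCOC(C)C)=O)cc2C)<-[P:3](C)(c2ccccc2[P:1]1(C)C)C`

Put your finger on the isopropyl ether at the tail of the start and walk inward. A propyl chain leads to an amide on a thiazole, and an amino link joins that thiazole to a benzene ring with a methyl group beside its bond to C6. C6 carries H6 and is bonded to C5, which holds a methyl ester and sits on Pd4. OrbMol v2 (a neural network potential) yielded both energies and geometries. What else does the metal hold? The ligands of Pd4 at the start include bis(dimethylphosphino)benzene. It is not drawn, but at the start H6 and C6 are already held by Pd4, an agostic contact. What happens next? The step is the loss of a beta hydrogen from a cationic palladium alkyl to the metal. By the drawing, Pd4-H6 forms, and C6-H6 breaks; C6 joins Pd4 as part of the bound alkene. The bound alkene ends with its two groups on opposite sides of the double bond. On Pd4, C5 lies opposite P3 at the start and the former H6 opposite P1 at the end, and no rearranged form was examined. The complex is a cation with one charge, taken without a counterion.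

A blind forecaster saw the kind of step, the drawing and a short note on the start, and no number. It reasoned that the start was already a strong side-on hold, with C6-H6 leaning on the cationic metal and primed, and that sliding H6 onto Pd4 while C6 swung into an olefin position made a shallow, in-place migration. It judged the rigid chelating diphosphine a strong donor that left the metal less hungry than a nitrogen-ligated cation, which helped the transfer, yet it penalised the end for pairing a hydride with a phosphine across the metal. It took the ester on C5 to make the forming olefin a weaker donor that still accepted back-donation from the metal, and the electron-rich aminoaryl group on C6 to ease positive build-up at the transition state, with its ortho methyl twisting the ring and adding slight crowding. It concluded that the hydride olefin complex lay modestly above the agostic alkyl, and that an uphill step had a late saddle point, with the new bond to the metal almost finished and C6-H6 well broken.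

What did the calculation find? OrbMol v2 approximates ωB97M-V/def2-TZVPD; a small network trained at that level on like steps corrected the electronic energies. The electronic energies hold no zero-point energy, and a hydrogen moves in this step. The scale is gas-phase electronic energy, from the first minimum. This step has a barrier of 4.9 kcal/mol. The path was traced from one initial conformer. The guess for the barrier, 5.0 kcal/mol, was 0.1 kcal/mol too high. The step ends 2.6 kcal/mol above its start, and the guess for end minus start, 3.0 kcal/mol, lay 0.4 kcal/mol too high. One barrier of the step, forward or back, lies near the method's error.

Where does the moving hydrogen stand along the way? C6-H6 is 1.19 Å before the step and 1.73 Å at the saddle. On C6-H6 in the transition state the forecaster named 1.52 Å, which is 0.21 Å too short. Pd4-H6 is 1.59 Å at the saddle point and 1.57 Å after the step. The guess for Pd4-H6 at the transition state, 1.62 Å, lay 0.03 Å too long. Now look at the contacts around the metal. Pd4-C6 moves from 2.34 Å before the step to 2.32 Å in the transition structure. Pd4-C5 runs from 2.05 Å through 2.16 Å at the saddle to 2.28 Å. C5-C6 is 1.49 Å before the step, 1.41 Å at the saddle point and 1.37 Å after the step. At the transition state Pd4-P3 is 2.26 Å; it is 2.33 Å before the step and 2.22 Å after the step. Pd4-P1 is 2.24 Å before the step, 2.31 Å at the transition state and 2.34 Å after the step.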